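In `Clc1cccc([C:4]2=[CH:8][CH:7]=[CH:9][C@H:3]2[SiH3:5])c1>>Clc1cccc([C:4]2=[CH:3][C@H:9]([SiH3:5])[CH:7]=[CH:8]2)c1`, Si5-C9 forms and Si5-C3 breaks. What else has to change? Let us walk through the reactant, `[SiH3:5][C@@H:3]1[CH:9]=[CH:7][CH:8]=[C:4]1c1cccc(Cl)c1`, atom by atom. Its ring has five carbons, and you go round it as C3, C4, C8, C7, C9 and back to C3. C3 is the saturated carbon: it carries the silyl group and one hydrogen. C4 carries the chlorophenyl ring, with the chlorine meta to that link. The ring's two double bonds are C8-C4 and C9-C7.

Where does the silicon go? To C9, and C9 is a direct neighbour of C3 in the ring: the silyl group passes from one ring atom to the next. Now count valences. What happens at C3? Si5-C3 is lost, and C3 has a valence to spare. Its ring neighbour C4 takes that up, and C3-C4 rises to a double bond. What happens at C9? It takes on silicon and keeps its hydrogen, and C9-C7 drops to a single bond. C4 now has its four bonds from the other side, so C8-C4 drops to a single bond. C7 and C8 each have a valence free, and C7-C8 rises to a double bond.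

The product, `[SiH3:5][C@@H:9]1[CH:7]=[CH:8][C:4](c2cccc(Cl)c2)=[CH:3]1`, is again a ring of five carbons with two double bonds, and C4 still carries the chlorophenyl ring. What has altered? In the reactant the silyl-bearing carbon stands right next to C4; in the product C3 stands between C4 and the silyl-bearing carbon C9. No hydrogen changes its carbon. How high is the saddle point that connects these two structures?

Energies are electronic, at B3LYP-D3(BJ)/def2-SVP; the barrier is counted from the minimum at the reactant end of the path; each number in a solvent rests on single points at the gas-phase geometries and is set against the gas phase; 0.5 kcal/mol or less counts as about the same. For this silyl transfer from C3 to C9 the calculation finds a barrier of 14.7 kcal/mol in the gas phase. The conductor-like model lowers the barrier by 0.3 kcal/mol in acetonitrile and lowers it by 0.2 kcal/mol in toluene: both count as about the same as in the gas phase. SMD lowers the barrier by 0.3 kcal/mol in acetonitrile and lowers it by 0.2 kcal/mol in toluene: both count as about the same as in the gas phase. The conductor-like model and SMD lie within 0.5 kcal/mol of each other in the barrier, for each solvent. Charges are IAO charges. The labelled atoms are the ring carbons C3, C4, C7, C8 and C9 and the silicon Si5, and at them Si5-C9 forms, Si5-C3 breaks, C3-C4 rises to a double bond, C7-C8 rises to a double bond, C9-C7 drops to a single bond and C8-C4 drops to a single bond. The labelled atoms bear about as much charge, whatever its sign, at the transition state as at the reactant end of the path. In every 100 steps computed alike whose labelled atoms bear about as much charge, signs aside, at the transition state, acetonitrile in the conductor-like model lowers the barrier in 51, raises it in 16 and leaves it about the same in 33: this step belongs to the 33 with about the same barrier; in SMD acetonitrile leaves this step's barrier about the same.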